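The forecaster's first thought goes to what this drawing is: `c1ccc([C:4]#[N+:9][CH2-:7])cc1.c1cc([C:1]#[CH:8])ccn1>>c1ccc([C:4]2=[N:9][CH2:7][C:1](c3ccncc3)=[CH:8]2)cc1`.

The step drawn here, read from left to right, is a 1,3-dipolar cycloaddition of a nitrile ylide to an alkyne.

Partner A is `[CH2-:7][N+:9]#[C:4]c1ccccc1`, which bears C4, C7 and N9, and partner B is `[CH:8]#[C:1]c1ccncc1`, which bears C1 and C8.

I read the drawing before I do anything else. C4 bears the phenyl ring. C7 is a methylene end. N9 stands between C4 and C7. C8 is the terminal alkyne carbon, and C1 bears the pyridyl ring. C4 must meet C8, and C7 must meet C1. C4-C8 forms. C7-C1 forms. The ring closes through C4, N9, C7, C1 and C8. I count the ring of the product as drawn: it is five-membered. That is all the drawing gives me, so I move on to what the forecaster made of it.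

The forecaster expected the ylide to be a very reactive dipole. It reasoned that the ylide would donate into the alkyne. The forecaster thought the pyridyl ring on C1 would make the alkyne a ready acceptor. It thought the phenyl ring on C4 would temper the dipole slightly. The forecaster concluded that the barrier should be low for two molecules meeting.

The distances come next. The forecaster pictured C4 closing in on the open terminal carbon C8. It expected C7 to have the harder reach to the ring-bearing carbon C1. It expected C4-C8 to be the shorter distance at the transition state. It judged that C7-C1 should stay the longer one.

I turn to the look of the transition state. The forecaster reasoned that a strongly exothermic step should reach its transition state close to the reactants. It concluded that the transition state should be early.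

Now I go to the calculation. My plan is simple: energy, then distances, then how far the bonds have come. The level is ωB97M-V/def2-TZVP//B3LYP-D3(BJ)/def2-SVP in the gas phase and the energies are given in electronic energy, unless something else is named; a barrier is counted from the separated molecules. I settle the shape of the path at once. The path runs in one stage. I want the end of the path next. The drawn step carries a reaction energy of -97.4 kcal/mol in electronic energy between the separate, relaxed molecules of the two sides at ωB97M-V/def2-TZVP//B3LYP-D3(BJ)/def2-SVP in the gas phase.

Now the climb. The first question is what the distortion costs each partner. The electronic distortion energy of partner A at B3LYP-D3(BJ)/def2-SVP in the gas phase, 7.5 kcal/mol, is larger than that of partner B, 5.1 kcal/mol. I set those costs beside the attraction between the partners. The 7.5 kcal/mol of electronic energy to distort partner A, the 5.1 kcal/mol of electronic energy to distort partner B and the electronic interaction energy of -10.2 kcal/mol between them add up to the barrier of 2.4 kcal/mol in electronic energy above the separated molecules at B3LYP-D3(BJ)/def2-SVP in the gas phase. One figure for the climb remains, and I commit to it as the final one. The calculation arrives at a barrier in electronic energy above the separated molecules at ωB97M-V/def2-TZVP//B3LYP-D3(BJ)/def2-SVP in the gas phase that comes to 6.4 kcal/mol. The blind forecast of 8.0 kcal/mol for the barrier in electronic energy above the separated molecules at ωB97M-V/def2-TZVP//B3LYP-D3(BJ)/def2-SVP in the gas phase was 1.6 kcal/mol too high, which counts as a hit.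

I check the frontier orbitals before I leave the energies. The gap from the HOMO of partner B to the LUMO of partner A at B3LYP-D3(BJ)/def2-SVP, 5.6 eV, is larger than the gap from the HOMO of partner A to the LUMO of partner B at B3LYP-D3(BJ)/def2-SVP, 3.8 eV.

Next I look at the geometry of the saddle point. The optimised structure has C4-C8 measuring 2.33 Å at the transition state. The forecast of 2.25 Å for C4-C8 was 0.08 Å too short, which counts as a hit. I go on to the second new bond, and the same structure has C7-C1 measuring 2.70 Å. The forecast of 2.55 Å for C7-C1 was 0.15 Å too short, which counts as a hit. Where do these two bonds finish? They finish with C4-C8 measuring 1.47 Å at the product end of the path and C7-C1 measuring 1.51 Å.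

Distances alone leave me short, so I bring in electrons. By bond order is meant the Wiberg bond order in the IAO basis, by charge the IAO charge, at B3LYP-D3(BJ)/def2-SVP. At the saddle point I read C4-C8 with a bond order of 0.24 at the transition state and C7-C1 with a bond order of 0.13. Two bonds already present in the partners come with them: C8-C1 with a bond order of 2.58 and C7-N9 with a bond order of 1.52. Then the charge between the partners. Partner A has given up 0.18 e of charge at the transition state, and partner B has taken up 0.18 e of charge at the transition state.

How far have the new bonds come? C4-C8 has made 21% of its change in bond order at the transition state, and C7-C1 has made 13% of its change in bond order. I also note a synchronicity of 0.75 at the transition state. The two forming bonds have made 17% of their change in bond order on average at the transition state. The blind forecast that the transition state would be early holds: this is an early transition state.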